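`c1csc([C:4]#[N+:7][O-:5])c1.C[C:2]1=[CH:6]C1`

Notes on the thiophene nitrile oxide step. Two bonds have to be made, C4-C6 and O5-C2, and the drawing has none broken outright: `c1csc([C:4]#[N+:7][O-:5])c1.C[C:2]1=[CH:6]C1>>C[C@@:2]12C[C@@H:6]1[C:4](c1cccs1)=[N:7][O:5]2`. The step drawn here, read from left to right, is a 1,3-dipolar cycloaddition of a nitrile oxide to an alkene.

Left side first. In `[O-:5][N+:7]#[C:4]c1cccs1` the thiophene ring stands on C4, C4 is joined to N7 by a triple bond, and N7 is joined to O5. The formal charges are plus on N7 and minus on O5. So C4, N7 and O5 form a chain of three atoms, with C4 and O5 as its ends. The partner `C[C:2]1=[CH:6]C1` is a three-membered ring with its double bond between C2 and C6. The methyl group stands on C2, and C6 carries one hydrogen. The third ring atom is a methylene carbon with no label, and the drawing changes nothing on it.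

Now the right side. The ends of the chain go to the ends of the double bond: C4 to C6, and O5 to the methyl-bearing C2. C4, N7, O5, C2 and C6 make up a new five-membered ring, and it shares the C2-C6 edge with the three-membered ring. C2-C6 drops to a single bond. C4-N7 is drawn triple on the left and double on the right. The product carries no formal charges, and it has defined stereocentres at C2 and C6. The thiophene ring is drawn alike on both sides of the arrow.

Conventions for the numbers: the level is B3LYP-D3(BJ)/def2-SVP in the gas phase, the energies are given in electronic energy and a barrier is counted from the complex of the two partners, unless something else is named. Also, by bond order is meant the Wiberg bond order in the IAO basis.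

How high is the climb from the complex? The calculation gives a 12.2 kcal/mol barrier above the complex of the two partners, in electronic energy at B3LYP-D3(BJ)/def2-SVP in the gas phase. Next to that stands a 14.3 kcal/mol barrier above the complex of the two partners, in electronic energy at ωB97M-V/def2-TZVP//B3LYP-D3(BJ)/def2-SVP in the gas phase.

Where does the transition state lie? 22% of the stretch of the path in which the bonds change lies before the transition state. Judged by how far the bond changes have come at the transition state, 19% on average (under 40% early, over 60% late), the transition state is early; the per cent of the stretch says where it lies on the way, which is another measure.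

Now the atoms at the two new bonds, C4 with C6 and O5 with C2: once 26% of the stretch of the path in which the bonds change lies behind, the electronic energy at B3LYP-D3(BJ)/def2-SVP in the gas phase has come to 12.0 kcal/mol above the complex of the two partners; C4-C6 measures 2.23 Å (bond order 0.28), O5-C2 measures 2.42 Å (0.19).

What do C4-C6 and O5-C2 look like further along the stretch? Once 76% of that stretch lies behind, the energy has come to -29.0 kcal/mol; C4-C6 measures 1.61 Å (bond order 0.93), O5-C2 measures 1.90 Å (0.67).

From the point at 76% of that stretch the energy has 33.4 kcal/mol yet to fall to the minimum at the product end of the path. For the whole step the calculation finds a reaction energy that comes to -62.4 kcal/mol between the minima at the two ends of the path, in electronic energy at B3LYP-D3(BJ)/def2-SVP in the gas phase. On the same geometries the more reliable ωB97M-V/def2-TZVP gives this step a reaction energy of -71.8 kcal/mol.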